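In `O=C(C(F)(F)F)[C:8]#[N+:9][S-:7].C1COC([C:5]#[N:2])O1>>O=C(C(F)(F)F)[c:8]1[n:9][s:7][c:5](C2OCCO2)[n:2]1`, C8 carries a carbonyl group whose carbon also bears a trifluoromethyl group, and C5 is attached to the acetal carbon of a dioxolane ring, a carbon with one hydrogen and two ring oxygens.

As drawn, from left to right, this step is a 1,3-dipolar cycloaddition of a nitrile sulfide to a nitrile.

The left side holds two separate molecules. One is the nitrile sulfide, a chain of C8, N9 and S7. In it, C8 is triple-bonded to N9, which carries a formal positive charge, and S7 is the end atom, singly bonded to N9 and carrying a formal negative charge. The other is the nitrile, in which C5 is triple-bonded to N2 and N2 is the end atom. Its dioxolane is a five-membered ring of three carbons and two oxygens.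

The right side holds one molecule, a thiadiazole with the trifluoromethyl ketone on C8 and the dioxolane on C5. Two bonds form, C8-N2 and S7-C5, and they close a new five-membered ring. Going round it, the atoms run C8, N9, S7, C5, N2 and back to C8. On the right, C8 and N9 are ring neighbours, no longer triple-bonded, and the same goes for N2 and C5. The formal charges on N9 and S7 are gone, and the product is drawn neutral at every atom.

Each reaction energy is taken between the separate, relaxed molecules of the two sides; all energies are electronic energies in the gas phase; only the level of the energy changes: the geometries are those of B3LYP-D3(BJ)/def2-SVP.

For this step the calculation gives a reaction energy of -58.8 kcal/mol at M06-2X/def2-TZVP and of -64.4 kcal/mol at ωB97M-V/def2-TZVP, a shift of -5.6 kcal/mol.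

Among the 61 steps counted for this class, the median shift is -5.0 kcal/mol, with eight of ten between -5.6 kcal/mol and -4.2 kcal/mol; this step, one of those counted, lies at the lower end of that span.

As to a further step of the class, the reaction energy at ωB97M-V/def2-TZVP is estimated as the one at M06-2X/def2-TZVP less 5.0 kcal/mol, with a margin of 0.8 kcal/mol (how far the span above reaches from its median); such a margin covers the move from one level to the other and says nothing of the error left at the second.

Applied to this step, the rule turns -58.8 kcal/mol into -63.8 kcal/mol (less 5.0 kcal/mol); the calculation at ωB97M-V/def2-TZVP has -64.4 kcal/mol, a gap of 0.6 kcal/mol, inside the margin.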